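I start with the drawing: `CN(C)C(=O)[N-:1]/[N+:9](C)=[N:7]/C.C[C:5]#[CH:6]>>CN(C)C(=O)[N:1]1[N:9](C)[N:7](C)[CH:6]=[C:5]1C`. N1 carries the carbonyl of the dimethylamide group and a formal negative charge. N9, next to it, carries a methyl group and the formal positive charge. N7 carries a methyl group and is drawn double-bonded to N9. On the alkyne, C5 bears a methyl group and C6 bears a hydrogen. As drawn, from left to right, this step is a 1,3-dipolar cycloaddition of an azimine to an alkyne. Two bonds form: N7-C6 and N1-C5. The atoms N1, N9, N7, C6 and C5 then make a ring of five atoms. N7-N9 drops to a single bond. The triple bond C6-C5 ends up drawn as a double bond in the ring.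

How high is the saddle point on the way there? And what does the word barrier stand for once I change the kind of energy, or the level? I need a convention now. Energies are given in electronic energy at ωB97M-V/def2-TZVP//B3LYP-D3(BJ)/def2-SVP in the gas phase, unless something else is named, and a barrier is counted from the separated molecules. For this saddle point I write down a barrier of 17.2 kcal/mol in electronic energy above the separated molecules at ωB97M-V/def2-TZVP//B3LYP-D3(BJ)/def2-SVP in the gas phase.

I go through the kinds of energy one at a time, starting from this bare number. Zero-point energy is my next stop, and there I have a barrier of 18.7 kcal/mol in electronic energy with zero-point energy above the separated molecules at ωB97M-V/def2-TZVP//B3LYP-D3(BJ)/def2-SVP in the gas phase. Going from electronic energy to electronic energy with zero-point energy at B3LYP-D3(BJ)/def2-SVP in the gas phase raises the barrier, counted from the separated molecules, by 1.5 kcal/mol. I move on to enthalpy, which gives a barrier of 17.9 kcal/mol in enthalpy above the separated molecules at ωB97M-V/def2-TZVP//B3LYP-D3(BJ)/def2-SVP in the gas phase. Going from electronic energy to enthalpy at B3LYP-D3(BJ)/def2-SVP in the gas phase moves the barrier, counted from the separated molecules, by 0.6 kcal/mol, which counts as about the same. Free energy comes next, harmonic to begin with, and I note a barrier of 31.4 kcal/mol in free energy (harmonic, 1 atm) above the separated molecules at ωB97M-V/def2-TZVP//B3LYP-D3(BJ)/def2-SVP in the gas phase. Going from electronic energy to free energy (harmonic, 1 atm) at B3LYP-D3(BJ)/def2-SVP in the gas phase raises the barrier, counted from the separated molecules, by 14.2 kcal/mol.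

The treatment of low modes after Grimme places each vibration's entropy between that of a harmonic oscillator and that of a free rotor, the softer vibration sitting closer to the rotor, while zero-point energy and enthalpy stay harmonic. Switching to that treatment, I write a barrier of 31.2 kcal/mol in free energy (low modes after Grimme, 1 atm) above the separated molecules at ωB97M-V/def2-TZVP//B3LYP-D3(BJ)/def2-SVP in the gas phase. Going from electronic energy to free energy (low modes after Grimme, 1 atm) at B3LYP-D3(BJ)/def2-SVP in the gas phase raises the barrier, counted from the separated molecules, by 14.0 kcal/mol.

The standard state is my last switch. Harmonic again, I find a barrier of 29.5 kcal/mol in free energy (harmonic, 1 M) above the separated molecules at ωB97M-V/def2-TZVP//B3LYP-D3(BJ)/def2-SVP in the gas phase. Going from electronic energy to free energy (harmonic, 1 M) at B3LYP-D3(BJ)/def2-SVP in the gas phase raises the barrier, counted from the separated molecules, by 12.3 kcal/mol. With the low modes treated after Grimme, I find a barrier of 29.3 kcal/mol in free energy (low modes after Grimme, 1 M) above the separated molecules at ωB97M-V/def2-TZVP//B3LYP-D3(BJ)/def2-SVP in the gas phase. Going from electronic energy to free energy (low modes after Grimme, 1 M) at B3LYP-D3(BJ)/def2-SVP in the gas phase raises the barrier, counted from the separated molecules, by 12.1 kcal/mol.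

That ends the kinds of energy. Holding the geometries, I swap the level, and the barrier in electronic energy above the separated molecules in the gas phase, always with the saddle point and the minima on both sides as optimised at B3LYP-D3(BJ)/def2-SVP, comes to 10.9 kcal/mol at B3LYP-D3(BJ)/def2-SVP, 9.9 kcal/mol at B3LYP-D3(BJ)/6-31G(d), 15.4 kcal/mol at M06-2X/6-311+G(d,p), 12.8 kcal/mol at M06-2X/6-31G(d) and 17.2 kcal/mol at ωB97M-V/def2-TZVP. Now I check each shift in turn. Going from B3LYP-D3(BJ)/def2-SVP to B3LYP-D3(BJ)/6-31G(d)//B3LYP-D3(BJ)/def2-SVP, in electronic energy in the gas phase, moves the barrier, counted from the separated molecules, by 0.9 kcal/mol, which counts as about the same. Going from B3LYP-D3(BJ)/def2-SVP to M06-2X/6-31G(d)//B3LYP-D3(BJ)/def2-SVP, in electronic energy in the gas phase, raises the barrier, counted from the separated molecules, by 1.9 kcal/mol. Going from B3LYP-D3(BJ)/def2-SVP to M06-2X/6-311+G(d,p)//B3LYP-D3(BJ)/def2-SVP, in electronic energy in the gas phase, raises the barrier, counted from the separated molecules, by 4.5 kcal/mol.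

Where does the step lead? I note a reaction energy in electronic energy between the minima at the two ends of the path at B3LYP-D3(BJ)/def2-SVP in the gas phase that comes to -41.3 kcal/mol. I finish with a reaction energy in electronic energy between the minima at the two ends of the path at ωB97M-V/def2-TZVP//B3LYP-D3(BJ)/def2-SVP in the gas phase that comes to -44.2 kcal/mol.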